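Two hydrogens sit on the carbon end of the diazo compound `C=[N+]=[N-]`, and its terminal nitrogen bears no group at all; in the imine `C/C=N/c1ccc(F)cc1` the carbon bears a methyl group and a hydrogen, the nitrogen bears a para-fluorophenyl group, and the methyl and aryl groups are drawn trans across the double bond. With its labels the step reads `[CH2:4]=[N+:2]=[N-:9].C/[CH:1]=[N:6]/c1ccc(F)cc1>>C[C@@H:1]1[CH2:4][N:2]=[N:9][N:6]1c1ccc(F)cc1`. As drawn, from left to right, this step is a 1,3-dipolar cycloaddition of a diazo compound to an imine. In the diazo compound the chain of C4, N2 and N9 carries a formal positive charge on N2 and a formal negative charge on N9, and the imine double bond runs between C1 and N6. On the right stands one molecule, `C[C@@H:1]1[CH2:4][N:2]=[N:9][N:6]1c1ccc(F)cc1`, a triazoline: a five-membered ring with three nitrogens in a row and no formal charge. Two bonds form. C4-C1 joins the two carbon atoms, and N9-N6 joins the terminal nitrogen of the diazo compound to the imine nitrogen. C4-N2 drops to a single bond, and C1-N6 drops to a single bond; what is gone from each is its second bond, and both atom pairs stay linked inside the ring. C1, with its methyl group, is a stereocentre in the product, drawn as one enantiomer. C4 becomes a ring methylene group. The level is B3LYP-D3(BJ)/def2-SVP in the gas phase, for geometries and harmonic frequencies too; both reaction energies are taken between the separate, relaxed molecules of the two sides, the reactant side's energy being taken off the product side's; in this class two molecules become one. This step's reaction energy: -26.3 kcal/mol in electronic energy, -20.4 kcal/mol with zero-point energy; the correction is +5.9 kcal/mol. The correction is a change in zero-point energy, the energy that every vibration keeps even at absolute zero: one molecule made from two has more vibrations than the two had together. Leaving the class aside and counting all 22,029 computed steps in which two molecules become one, none larger than 28 non-hydrogen atoms, around a median of +4.5 kcal/mol, four in five of the corrections lie from +3.4 kcal/mol to +5.6 kcal/mol; a step of an unknown class can go by this: add 4.5 kcal/mol to its electronic reaction energy, give or take 1.1 kcal/mol. That margin comes from the classes counted, most of them cycloadditions, and holds less often outside them. Within the class, over 68 counted steps, the correction has its median at +4.9 kcal/mol; +4.3 kcal/mol to +5.5 kcal/mol holds four of five; the step told here stands over that range. The class's rule gives a further step's reaction energy with zero-point energy as its electronic reaction energy plus 4.9 kcal/mol, give or take 0.6 kcal/mol (how far that range reaches from its median); it is the correction's spread that the margin measures: how accurate the reaction energy is at this level is another matter. On this step, by the count of molecules alone, -26.3 kcal/mol plus 4.5 kcal/mol gives -21.8 kcal/mol, 1.4 kcal/mol from the computed -20.4 kcal/mol: outside the count's margin of 1.1 kcal/mol. By the class's rule the estimate is -26.3 kcal/mol plus 4.9 kcal/mol, or -21.4 kcal/mol: a gap of 1.0 kcal/mol to the computed -20.4 kcal/mol, outside that rule's margin of 0.6 kcal/mol; the nearer estimate is the class's.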